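The bonds to be made and broken are named by the atom labels of the reaction `CCC[C:6]#[N+:1][CH-:5]/[C:7](C(F)(F)F)=[N:4]/C>>CCC[c:6]1[n:1][cH:5][c:7](C(F)(F)F)[n:4]1C`. The step drawn here, read from left to right, is a ring closure of a C-imidoyl nitrile ylide to an imidazole.

One new bond forms, C6-N4, and no bond breaks. The reactant is an open chain with two formal charges: N1 is positive, and C5, which carries one hydrogen, is negative. C6 bears a propyl group and is triply bonded to N1. C5 is joined to N1 and to C7. C7 bears the trifluoromethyl group and is doubly bonded to N4, which carries a methyl group. The product is a neutral five-membered ring. Its atoms run in the sequence C6, N1, C5, C7, N4, and the new bond C6-N4 closes it. Written with localised bonds, the product has C6-N1 as a double bond where the reactant has a triple bond; C5-C7 rises to a double bond, and C7-N4 drops to a single bond. The three substituted ring atoms are neighbours: N4 stands between C6 and C7, and C5 keeps its hydrogen.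

One level serves throughout, B3LYP-D3(BJ)/def2-SVP, and the energies are electronic; no structure was relaxed in a solvent model: each such model acts on the gas-phase geometries as they are; each barrier stands above the reactant at its lowest located minimum. This step's barrier is 2.2 kcal/mol in the gas phase and 2.4 kcal/mol in a conductor-like polarizable continuum model of toluene; the shift with the change of medium is +0.2 kcal/mol. Among the steps counted for the class, 64 in all, the shifts centre on a median of +0.5 kcal/mol, with eight of ten inside +0.2 kcal/mol to +0.8 kcal/mol; this step is one of the counted; it lies at the lower edge of that span. Should a further step of the class come up, add 0.5 kcal/mol to the value in the gas phase, and the result estimates that step's barrier in the conductor-like model of toluene, the margin being 0.3 kcal/mol (so far does the span reach from its median); the margin takes up the spread of the shift: how near a continuum model comes to a real solvent is another matter; more than half of the median shift is margin here (0.3 kcal/mol of 0.5 kcal/mol): the direction carries to a further step, the size much less so. For the step at hand, 2.2 kcal/mol plus 0.5 kcal/mol gives 2.7 kcal/mol, beside 2.4 kcal/mol computed in the conductor-like model of toluene, a distance of 0.3 kcal/mol, inside the margin; had nothing been added, only 0.2 kcal/mol would lie between the two: this step is served better without the rule.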